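The ring first. At the saddle point the reacting atoms form a ring of five atoms, and I read them off the step itself: `C[C:1](C)=[S+:2][O-:5].C[Si](C)(C)C[C:4]#[CH:3]>>C[Si](C)(C)C[C:4]1=[CH:3][O:5][S:2][C:1]1(C)C`. I go round it: C1, S2, O5, C3, C4. C1 carries two methyl groups. C4 carries the methylene group with the trimethylsilyl group on it, and C3 is the alkyne end with its hydrogen. Two bonds form: C1-C4 and O5-C3. C1-S2 drops to a single bond. C4-C3 is drawn triple on the left and double on the right. The step drawn here, read from left to right, is a 1,3-dipolar cycloaddition of a sulfine (a thiocarbonyl oxide) to an alkyne.

Now the geometry. The saddle point and the minima on both sides were optimised at B3LYP-D3(BJ)/def2-SVP. Every other level here is a single point on those geometries. That leaves me three questions. How high is the barrier at each level? What reaction energy does each level give? How far does each level stand from the geometry's own level?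

I fix the convention before any energy: the level is B3LYP-D3(BJ)/def2-SVP in the gas phase and the energies are given in electronic energy, unless something else is named; a barrier is counted from the separated molecules. I begin with the geometry's own level, where the calculation gives a barrier of 15.0 kcal/mol in electronic energy above the separated molecules at B3LYP-D3(BJ)/def2-SVP in the gas phase. Next I take the plain B3LYP entries, and the first of them is a barrier of 26.2 kcal/mol in electronic energy above the separated molecules at B3LYP/def2-SVP//B3LYP-D3(BJ)/def2-SVP in the gas phase. Its partner with the other basis set is a barrier of 26.1 kcal/mol in electronic energy above the separated molecules at B3LYP/6-31G(d)//B3LYP-D3(BJ)/def2-SVP in the gas phase. Now a different name on the list, and the step shows a barrier of 20.1 kcal/mol in electronic energy above the separated molecules at ωB97X-D/def2-SVP//B3LYP-D3(BJ)/def2-SVP in the gas phase. My final entry brings a barrier of 20.7 kcal/mol in electronic energy above the separated molecules at M06-2X/6-311+G(d,p)//B3LYP-D3(BJ)/def2-SVP in the gas phase.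

Now the far end of the step, in the same order. I start again from the geometry's own level, with a -54.9 kcal/mol reaction energy in electronic energy between the separate, relaxed molecules of the two sides at B3LYP-D3(BJ)/def2-SVP in the gas phase. The next entry on my list is a -45.1 kcal/mol reaction energy in electronic energy between the separate, relaxed molecules of the two sides at B3LYP/def2-SVP//B3LYP-D3(BJ)/def2-SVP in the gas phase. Beside it I write a -44.6 kcal/mol reaction energy in electronic energy between the separate, relaxed molecules of the two sides at B3LYP/6-31G(d)//B3LYP-D3(BJ)/def2-SVP in the gas phase. Then comes a -59.6 kcal/mol reaction energy in electronic energy between the separate, relaxed molecules of the two sides at ωB97X-D/def2-SVP//B3LYP-D3(BJ)/def2-SVP in the gas phase. I close this list with a -52.8 kcal/mol reaction energy in electronic energy between the separate, relaxed molecules of the two sides at M06-2X/6-311+G(d,p)//B3LYP-D3(BJ)/def2-SVP in the gas phase.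

Last question: the gaps in the barrier. I take the dispersion term on its own: at B3LYP-D3(BJ)/def2-SVP, in electronic energy, the D3(BJ) dispersion term lowers the barrier, counted from the separated molecules, by 11.2 kcal/mol. Now the single points, one at a time, in the order I have kept so far. Going from B3LYP-D3(BJ)/def2-SVP to B3LYP/6-31G(d)//B3LYP-D3(BJ)/def2-SVP, in electronic energy in the gas phase, raises the barrier, counted from the separated molecules, by 11.1 kcal/mol. I turn to the next entry. Going from B3LYP-D3(BJ)/def2-SVP to ωB97X-D/def2-SVP//B3LYP-D3(BJ)/def2-SVP, in electronic energy in the gas phase, raises the barrier, counted from the separated molecules, by 5.1 kcal/mol. One entry remains. Going from B3LYP-D3(BJ)/def2-SVP to M06-2X/6-311+G(d,p)//B3LYP-D3(BJ)/def2-SVP, in electronic energy in the gas phase, raises the barrier, counted from the separated molecules, by 5.7 kcal/mol. Outside that comparison, ωB97M-V/def2-TZVP, which benchmarks usually find more accurate, gives this step a barrier of 25.8 kcal/mol and a reaction energy of -43.4 kcal/mol on the same geometries.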